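`C(c1ccccc1)CCCOc1n[cH:4][c:10]([n:7]1[CH3:9])-[c:6]1[cH:1]c(C)cc[c:3]1[O:5]C`

The C6-C10 bond is the part that moves. It is a single bond between two aromatic rings. On one side sits a benzene ring, on the other an imidazole ring. Here is the whole molecule: `C(c1ccccc1)CCCOc1n[cH:4][c:10]([n:7]1[CH3:9])-[c:6]1[cH:1]c(C)cc[c:3]1[O:5]C`

What happens here is a biaryl-type turn through the plane. I go round both rings, atom by atom. Of the four atoms beside the axis, C3 bears a methoxy group, C1 bears a hydrogen, N7 bears a methyl group and C4 bears a hydrogen. Further out, a methyl group sits on the benzene ring, on the carbon bonded to C1. A phenylbutoxy chain hangs from the imidazole carbon between the two nitrogens. Both point away from the turning bond, and I set them aside.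

The neural network potential OrbMol v2 yielded the structures and energies. Now I write down my questions. How far are the rings turned at the two ends of the motion? Which atoms meet as the rings pass through the plane? How tight do those meetings get? Does the bond itself change? How tall is the barrier, and does one end lie lower?

I take the shape first. The twist of one ring against the other reads 0° at the saddle point, against about 45° in the form it leaves and about 45° in the form it reaches. The dihedral angle C3-C6-C10-N7 is 180° at the saddle. In the flat form C3 lines up with C4, and C1 with N7. Where C3 passes C4, the nearest approach is O5···H4 at 2.17 Å. Where C1 passes N7, the nearest approach is H1···H9 at 2.05 Å. C6-C10 stays at 1.47 Å throughout. The angle C3-C6-C10 keeps the value 121° from start to end. The potential imitates ωB97M-V/def2-TZVPD.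

I turn to the energies. Energies are gas-phase electronic energy, counted from the starting minimum, where nothing else is named. I read a barrier of 3.8 kcal/mol in electronic energy and a barrier of 4.7 kcal/mol in free energy at 298 K, low modes treated after Grimme. The path was traced from one initial conformer. Now I compare the two ends. The end minus the start is 0.2 kcal/mol in electronic energy, too little to call one the lower. In free energy at 298 K the end lies at 0.1 kcal/mol against the start. One last line goes in my notes. The passage with C3 facing N7 was not computed.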